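In `CC[CH2:9][S:7][S@@:5](C)=[O:8]>>CC[CH:9]=[S:7].C[S:5][OH:8]`, C9 carries an ethyl group and a second hydrogen beside H9, and S5 carries a methyl group.

As drawn, from left to right, this step is a syn elimination of a thiosulfinate over five centres, giving a thiocarbonyl compound and a sulfenic acid.

What stands on each side? On the left stands one molecule, the thiosulfinate `CC[CH2:9][S:7][S@@:5](C)=[O:8]`, a chain in which C9 is joined to S7, S7 to S5, and S5 to O8 by a double bond. On the right stand two molecules: the thiocarbonyl compound `CC[CH:9]=[S:7]` and the sulfenic acid `C[S:5][OH:8]`, in which S5 is joined to the methyl group and to O8, and O8 bears the former H9.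

Which bonds are new and which are gone? H9-O8 is the one new bond. H9-C9 and S7-S5 break, and H9 passes from C9 to O8. C9-S7 rises to a double bond, and S5-O8 drops to a single bond.

What does the drawing mark at S5? The left side draws S5 as a stereocentre; the right side carries no such mark.

A reaction energy is the difference between the separate, relaxed molecules of the two sides; the geometries come from B3LYP-D3(BJ)/def2-SVP and stay the same at both levels; the comparison is of electronic energies in the gas phase.

For this step the calculation gives a reaction energy of 16.5 kcal/mol at B3LYP-D3(BJ)/def2-SVP and of 23.2 kcal/mol at B3LYP-D3(BJ)/def2-TZVP: the reaction energy shifts by +6.7 kcal/mol.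

In this class, with 96 steps counted, the median shift is +7.0 kcal/mol and eight of ten fall between +5.5 kcal/mol and +8.2 kcal/mol; this step, one of those counted, lies inside that span.

On a further step of the class, add 7.0 kcal/mol to the value at B3LYP-D3(BJ)/def2-SVP, and the result estimates that step's reaction energy at B3LYP-D3(BJ)/def2-TZVP; 1.5 kcal/mol is the margin, that span's farthest reach from its median; it is the shift's spread that the margin measures: how near either level comes to the true value is another matter.

This step by the rule: 16.5 kcal/mol plus 7.0 kcal/mol comes to 23.5 kcal/mol; at B3LYP-D3(BJ)/def2-TZVP the calculation gives 23.2 kcal/mol, a gap of 0.3 kcal/mol, inside the margin; if the 7.0 kcal/mol is left out, the gap comes to 6.7 kcal/mol.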